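The reactant `C#[C:6][CH:4](C[C:2](O)=[O:5])[NH2:7]` carries an ethynyl group and an amino group on the same carbon, C4, and one methylene unit links C4 to the carboxylic acid carbon C2. The product `[H]/[N:7]=[CH:4]/C[C:2](O)([OH:5])[C:6]#C` has the ethynyl group on C2 instead, and C2 now bears two hydroxyl groups. Reading the two drawings against one another gives the bond changes. C4-C6 breaks and C2-C6 forms, so the alkynyl carbon C6 migrates from C4 to C2. N7-H7 breaks and O5-H7 forms, so H7 passes from nitrogen to the oxygen that was drawn doubly bonded to C2. In the same step C4-N7 rises to a double bond and C2-O5 drops to a single bond. The reacting atoms form a ring of six atoms at the transition state.

How high is the barrier of such a double transfer, and what can be said about it before this molecule itself is treated? A collection of related reactions supplies a starting value.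

The class is defined by the bonds that form, break and change their bond order (C2-C6 and O5-H7 form, C4-C6 and N7-H7 break, and C4-N7 and C2-O5 change their bond order), by one reactant molecule and by the RGD1 data set, computed anew at B3LYP-D3(BJ)/def2-SVP; nothing else is shared by rule. The numbers of the class are counted over 47 of the reactions of this class from the RGD1 data set that we have computed anew, each with a path of our own that joins its two ends.

For what follows, energies are given in electronic energy at ωB97M-V/def2-TZVP//B3LYP-D3(BJ)/def2-SVP in the gas phase, unless something else is named, and a barrier is counted from the minimum at the reactant end of the path. The anchor taken from this collection is a median barrier of the class of 69.4 kcal/mol in electronic energy above the minimum at the reactant end of the path. Applied to the present molecule, the class card's estimate of 69.5 kcal/mol for the barrier in electronic energy above the minimum at the reactant end of the path at ωB97M-V/def2-TZVP//B3LYP-D3(BJ)/def2-SVP in the gas phase, made without this reaction, came out 0.2 kcal/mol too high. How reliable is a median used in this way? The test over the collection yields a mean absolute error of 12.1 kcal/mol for the card's own estimate of the barrier in electronic energy (the median of the other members), each member left out in turn, and for 13% of the members the left-out estimate lies within two kcal/mol of the calculated barrier.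

For the reaction itself the computed path has a 69.3 kcal/mol barrier in electronic energy above the minimum at the reactant end of the path at ωB97M-V/def2-TZVP//B3LYP-D3(BJ)/def2-SVP in the gas phase. The product end of the path lies at a reaction energy of 24.4 kcal/mol in electronic energy between the minima at the two ends of the path at ωB97M-V/def2-TZVP//B3LYP-D3(BJ)/def2-SVP in the gas phase.

The geometry of the saddle point can be approached in the same manner, bond by bond. For the two carbon-carbon bonds the collection shows a median C2-C6 length of 1.97 Å at the transition states of the class and a median C4-C6 length of 2.38 Å. For the forming carbon-carbon bond, the class card's estimate of 1.97 Å for C2-C6 at the transition state, made without this reaction, came out 0.03 Å too short, and the optimised structure has a C2-C6 distance of 2.00 Å at the transition state. For the breaking one, the class card's estimate of 2.39 Å for C4-C6 at the transition state, made without this reaction, came out 0.01 Å too long, beside a C4-C6 distance of 2.38 Å at the transition state. The two bonds to H7 come next. On the oxygen side, the class card's estimate of 1.57 Å for O5-H7 at the transition state, made without this reaction, came out 0.02 Å too short, the optimised value being an O5-H7 distance of 1.59 Å at the transition state. On the nitrogen side, the class card's estimate of 1.08 Å for N7-H7 at the transition state, made without this reaction, came out exactly right, with an N7-H7 distance of 1.08 Å at the transition state.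

Which of the four changes has come furthest at this geometry? To settle the terms, bond orders are Wiberg bond orders in the IAO basis, at B3LYP-D3(BJ)/def2-SVP. Between the two carbon-carbon bonds, C4-C6 is further along than C2-C6 at the transition state. Comparing the migration of C6 with the transfer of H7, at the transition state, C2-C6 is further along than O5-H7, and C2-C6 is further along than N7-H7 at the transition state. Within the hydrogen transfer, at the transition state, N7-H7 and O5-H7 are about equally far along. On the path as a whole, the transition state is central.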